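`C=C[C:8]#[N+:6][O-:5].COC[C:7]#[CH:4]`

Let me start with the ring. Five atoms make it: C8, N6, O5, C7 and C4. I write out the step with its labels: `C=C[C:8]#[N+:6][O-:5].COC[C:7]#[CH:4]>>C=C[c:8]1[n:6][o:5][c:7](COC)[cH:4]1`. As drawn, from left to right, this step is a 1,3-dipolar cycloaddition of a nitrile oxide to an alkyne.

Now I read the partners one at a time. The first is `C=C[C:8]#[N+:6][O-:5]`. In it C8 carries the vinyl group and has a triple bond to N6. N6 holds the formal plus charge. O5 is bonded to N6 and holds the formal minus charge. So C8, N6 and O5 form a chain of three atoms. The second partner is `[CH:4]#[C:7]COC`. C4 is the terminal carbon and carries a hydrogen. C7 is joined to C4 by a triple bond and carries the methoxymethyl group. That gives a pair of atoms, and three plus two makes the ring.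

Closing it takes two new bonds. C8-C4 is a new bond, from the carbon of the chain to the terminal carbon. O5-C7 is the other new bond, from the oxygen to the carbon with the methoxymethyl group. I check this against the product, `C=C[c:8]1[cH:4][c:7](COC)[o:5][n:6]1`. There C4 has its hydrogen, C7 has the methoxymethyl group and stands next to O5, and C8 has the vinyl group and stands next to N6. N6 and O5 remain neighbours.

The structures are read. Now I fix my terms. Here the level is B3LYP-D3(BJ)/def2-SVP in the gas phase, energies are told in electronic energy and a barrier is measured from the complex of the two partners, save where something else is named. The bond orders are of Wiberg's kind, in the IAO basis and the charges are IAO charges.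

How high is the barrier? The climb comes out in the calculation as a 14.1 kcal/mol barrier at B3LYP-D3(BJ)/def2-SVP in the gas phase, in electronic energy, above the complex of the two partners. Beside it I set a 17.1 kcal/mol barrier at ωB97M-V/def2-TZVP//B3LYP-D3(BJ)/def2-SVP in the gas phase, in electronic energy, above the complex of the two partners.

Where does the transition state lie? The transition state comes at 22% of the stretch of the path in which the bonds change. How far have the bond changes come there? Judged by how far the bond changes have come at the transition state, 18% on average (under 40% early, over 60% late), the transition state is early; the per cent of the stretch says where it lies on the way, which is another measure. The path runs in one stage.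

Do the two new bonds change together or one after the other? Along the path C8-C4 changes before O5-C7. I pin this down for each bond. C8-C4 reaches half of its change at 41% of the stretch of the path in which the bonds change, and O5-C7 reaches half of its change at 58% of that stretch.

Now the atoms themselves. I look at C8 and C4, and at O5 and C7. 49% of the way along the stretch of the path in which the bonds change, the electronic energy at B3LYP-D3(BJ)/def2-SVP in the gas phase lies 0.5 kcal/mol below the complex of the two partners; C8-C4 measures 1.80 Å (bond order 0.75), O5-C7 measures 2.16 Å (0.48). I stay with C8-C4 and O5-C7. 98% of the way along that stretch, the energy lies at -61.9 kcal/mol; C8-C4 measures 1.47 Å (bond order 1.17), O5-C7 measures 1.45 Å (1.05). The point at 98% of that stretch is not the path's end: its energy stands 14.8 kcal/mol above the minimum at the product end of the path. The calculation gives a -76.7 kcal/mol reaction energy at B3LYP-D3(BJ)/def2-SVP in the gas phase, in electronic energy, between the minima at the two ends of the path.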